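`[CH2:5]=[N+:2]=[N-:3].C[C:7](C)=[N:8]C(F)(F)F`

The ring of reacting atoms at the saddle point has five members, C5, N2, N3, N8 and C7, and they belong to this reaction: `[CH2:5]=[N+:2]=[N-:3].C[C:7](C)=[N:8]C(F)(F)F>>C[C:7]1(C)[CH2:5][N:2]=[N:3][N:8]1C(F)(F)F`. The step drawn here, read from left to right, is a 1,3-dipolar cycloaddition of a diazo compound to an imine.

Take the diazo compound first: `[CH2:5]=[N+:2]=[N-:3]`, diazomethane. It is a chain of three atoms, C5, N2 and N3. C5 is a methylene end with two hydrogens and no other group. N2, in the middle, carries the formal plus charge. N3, at the other end, carries the formal minus charge and has N2 as its one neighbour. As drawn, C5 is double-bonded to N2, and N2 is double-bonded to N3.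

Now the imine, `C[C:7](C)=[N:8]C(F)(F)F`. Its double bond lies between C7 and N8. C7 carries two methyl groups and no hydrogen. N8 carries a trifluoromethyl group, three fluorines on one carbon, and no hydrogen. This molecule has no formal charge on any atom.

Two bonds form: C5-C7 and N3-N8. So the two ends of the diazo chain pair with the two ends of the imine double bond, carbon with carbon and nitrogen with nitrogen. C5-N2 drops to a single bond. C7-N8 drops to a single bond. N2-N3 is drawn double on both sides of the arrow. No bond breaks in this step and no atom leaves, so every atom of the two molecules is still there in `CC1(C)CN=NN1C(F)(F)F`.

What is new in that product is a five-membered ring that holds three nitrogens and two carbons. C7 now bears its two methyl groups plus two ring neighbours, N8 has three single bonds, one of them to the trifluoromethyl group, and both formal charges are gone.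

In this class two molecules meet at the saddle point; level, geometries and harmonic frequencies: B3LYP-D3(BJ)/def2-SVP; ideal gases, 298.15 K, 1 atm each; barriers count from the separated molecules. From electronic to Gibbs free energy a barrier adds three changes: zero-point energy, thermal enthalpy, and entropy times minus the temperature. 12.3 kcal/mol in electronic energy, 27.2 kcal/mol in free energy: a correction of +14.9 kcal/mol. The entropy term alone comes to +13.9 kcal/mol: at the saddle point two molecules move as one unit, and free motion has turned into vibration. Four in five of 54 counted reactions of the class show a correction from +13.8 kcal/mol to +15.8 kcal/mol, median +14.7 kcal/mol; here it lies inside that range. For a further reaction of the class: its electronic barrier plus 14.7 kcal/mol, margin 1.1 kcal/mol: enough in at least four of five counted reactions. 12.3 kcal/mol plus 14.7 kcal/mol makes 27.0 kcal/mol; computed: 27.2 kcal/mol; the gap, 0.2 kcal/mol, lies inside the margin.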